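I read the drawing before anything else. Here is the step as drawn: `CC(=O)[N-:2][N+:8](C)=[CH2:7].C/[CH:5]=[CH:9]/C#N>>CC(=O)[N:2]1[N:8](C)[CH2:7][C@@H:5](C)[C@@H:9]1C#N`. N2 carries the negative formal charge and an acetyl group. N8 carries the positive formal charge and a methyl group. C7 is a methylene end, double-bonded to N8. In the other molecule, C5 and C9 share a double bond. C5 carries a methyl group. C9 carries the cyano group.

Now I trace the atoms across the arrow. C7-C5 is a new bond. N2-C9 is a new bond. So two bonds form. C7-N8 drops to a single bond. C5-C9 drops to a single bond. The product has a five-membered ring holding N2, N8, C7, C5 and C9. The step drawn here, read from left to right, is a 1,3-dipolar cycloaddition of an azomethine imine to an alkene. The transition state has the exo shape.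

That gives me one saddle point. Which number do I call its barrier? How far does that number move with the kind of energy? And with the level, and the medium?

I fix my reference now: energies are given in electronic energy at ωB97M-V/def2-TZVP//B3LYP-D3(BJ)/def2-SVP in the gas phase, unless something else is named, and a barrier is counted from the separated molecules. For this saddle point the calculation finds a 12.7 kcal/mol barrier in electronic energy above the separated molecules at ωB97M-V/def2-TZVP//B3LYP-D3(BJ)/def2-SVP in the gas phase. That is my anchor.

Same saddle point, new bookkeeping. With zero-point energy I reach a 14.1 kcal/mol barrier in electronic energy with zero-point energy above the separated molecules at ωB97M-V/def2-TZVP//B3LYP-D3(BJ)/def2-SVP in the gas phase. Enthalpy comes next, with a 13.5 kcal/mol barrier in enthalpy above the separated molecules at ωB97M-V/def2-TZVP//B3LYP-D3(BJ)/def2-SVP in the gas phase.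

Next comes the quantity that enters a rate through transition state theory: the work needed, at fixed temperature and pressure, to carry the starting molecules to the saddle point. Its harmonic form gives a 27.1 kcal/mol barrier in free energy (harmonic, 1 atm) above the separated molecules at ωB97M-V/def2-TZVP//B3LYP-D3(BJ)/def2-SVP in the gas phase. Treating the low modes after Grimme, I get a 27.5 kcal/mol barrier in free energy (low modes after Grimme, 1 atm) above the separated molecules at ωB97M-V/def2-TZVP//B3LYP-D3(BJ)/def2-SVP in the gas phase. I switch the standard state and return to the harmonic form, which gives a 25.2 kcal/mol barrier in free energy (harmonic, 1 M) above the separated molecules at ωB97M-V/def2-TZVP//B3LYP-D3(BJ)/def2-SVP in the gas phase. With both choices in place I settle on a 25.7 kcal/mol barrier in free energy (low modes after Grimme, 1 M) above the separated molecules at ωB97M-V/def2-TZVP//B3LYP-D3(BJ)/def2-SVP in the gas phase.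

Next I hold the structures still and swap the level. Keeping the structures of the saddle point and of the minima on both sides as B3LYP-D3(BJ)/def2-SVP gave them, the barrier in electronic energy above the separated molecules in the gas phase is 6.0 kcal/mol at B3LYP-D3(BJ)/def2-SVP, 10.4 kcal/mol at B3LYP-D3(BJ)/def2-TZVP, 8.9 kcal/mol at ωB97X-D/def2-SVP, 12.9 kcal/mol at ωB97X-D/def2-TZVP and 12.7 kcal/mol at ωB97M-V/def2-TZVP. I take each shift in turn. To begin with, in electronic energy in the gas phase, the change from B3LYP-D3(BJ)/def2-SVP to B3LYP-D3(BJ)/def2-TZVP//B3LYP-D3(BJ)/def2-SVP raises the barrier, counted from the separated molecules, by 4.3 kcal/mol. Next, in electronic energy in the gas phase, the change from B3LYP-D3(BJ)/def2-SVP to ωB97X-D/def2-SVP//B3LYP-D3(BJ)/def2-SVP raises the barrier, counted from the separated molecules, by 2.9 kcal/mol. Then, in electronic energy in the gas phase, the change from B3LYP-D3(BJ)/def2-SVP to ωB97X-D/def2-TZVP//B3LYP-D3(BJ)/def2-SVP raises the barrier, counted from the separated molecules, by 6.8 kcal/mol.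

The medium remains. For the polar continuum, going from the gas phase to a conductor-like polarizable continuum model of acetonitrile at B3LYP-D3(BJ)/def2-SVP, in electronic energy, raises the barrier, counted from the separated molecules, by 1.4 kcal/mol. For the other one, going from the gas phase to a conductor-like polarizable continuum model of toluene at B3LYP-D3(BJ)/def2-SVP, in electronic energy, moves the barrier, counted from the separated molecules, by 0.9 kcal/mol, which counts as about the same.

I finish at the ring. The step has a reaction energy of -32.6 kcal/mol in electronic energy between the minima at the two ends of the path at ωB97M-V/def2-TZVP//B3LYP-D3(BJ)/def2-SVP in the gas phase. It also has a reaction energy of -27.8 kcal/mol in electronic energy between the minima at the two ends of the path at B3LYP-D3(BJ)/def2-SVP in the gas phase.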